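`C[C:2]1(C)CC(=O)[C:9](N)=[C:7]1[OH:5]`

You start from two methyl groups on C2, an amino group on C9 and a hydroxyl group on C7, whose oxygen is O5, in this drawing: `C[C:2]1(C)CC(=O)[C:9](N)=[C:7]1[OH:5]>>[H]/[O+:5]=[C-:7]\[C:9]1(N)C(=O)C[C:2]1(C)C`. The steps classed with this one are steps that start from one molecule, taken from a public data set and computed anew; they share one pattern of bonds with it: a carbon-carbon bond forms, a carbon-carbon bond breaks, a carbon-oxygen single bond becomes a double bond and a carbon-carbon double bond becomes a single bond. The sorting looks at the changing bonds and at which of them share an atom, at nothing beyond in the molecule; the members hold up to 10 non-hydrogen atoms.

What is the reactant? It is a five-membered ring of carbon atoms with a ketone group and one double bond in the ring. The double bond is C7-C9, so the hydroxyl group and the amino group stand on its two ends. What lies on either side of that double bond? C2 is bonded to C7 and bears a methylene group beside its two methyl groups, and the ketone carbon is bonded directly to C9.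

Which bonds change? C2-C7 breaks, C2-C9 forms, C7-O5 rises to a double bond and C7-C9 drops to a single bond. Three of the four labelled atoms, C2, C7 and C9, form a ring at the saddle point, and O5 lies outside it.

What is new in the product? It holds a four-membered ring of carbon atoms, with the ketone group and the methylene group among its members. C9 now bears the amino group and, outside the ring, C7. C7 has two neighbours, C9 and O5, and a formal negative charge, while O5 bears a hydrogen and a formal positive charge.

The two barriers are taken from the minimum at the reactant end of the path; one level serves throughout, B3LYP-D3(BJ)/def2-SVP in the gas phase, for geometries and harmonic frequencies too; in this class one molecule passes through the saddle point. To the electronic barrier is added the change in zero-point energy, the energy that a molecule's vibrations keep even at absolute zero. This step's barrier goes from 90.2 kcal/mol in electronic energy to 87.6 kcal/mol with zero-point energy: by -2.6 kcal/mol. Over 65 counted steps of the class: a median correction of -1.9 kcal/mol, -2.5 kcal/mol to -1.4 kcal/mol for four in five; this step's correction lies under that range. The rule to carry over: electronic barrier less 1.9 kcal/mol gives the barrier with zero-point energy, within 0.6 kcal/mol for at least four in five counted steps. The rule's answer for this step is 88.3 kcal/mol, the calculated barrier 87.6 kcal/mol; they part by 0.7 kcal/mol: outside the margin.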